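`C[S@+:4]([CH2:7][C:3](Oc1ccccc1)=[CH2:6])[CH2-:1]`

Which groups sit on the reacting atoms? The positively charged sulfur S4 carries three carbons: a methyl group, the negatively charged methylene C1 and the methylene C7. C7 is joined to C3, which bears a phenoxy group and a double bond to the terminal methylene C6. The reaction as drawn is `C[S@+:4]([CH2:7][C:3](Oc1ccccc1)=[CH2:6])[CH2-:1]>>C[S:4][CH2:1][CH2:6][C:3](Oc1ccccc1)=[CH2:7]`.

As drawn, from left to right, this step is a [2,3]-sigmatropic rearrangement of an allylic sulfonium or ammonium ylide.

Which bonds change? The new bond C6-C1 forms and C7-S4 breaks. C6-C3 drops to a single bond and C3-C7 rises to a double bond. The reacting atoms form a ring of five atoms at the transition state. The product is a neutral sulfide.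

What could one foresee from these structures? The forecaster reasoned that a ylide carbon with only hydrogens on it would be strongly nucleophilic and high in energy. The forecaster thought that little more than bringing the allyl arm over C1 would be needed. The forecaster argued that the phenoxy group would slightly disfavour attack at C6. The barrier was expected to be low and not negligible. The forecaster also expected a strongly downhill reaction. A charge-separated ylide should become a neutral sulfide. A carbon-sulfur bond should give way to a stronger carbon-carbon bond.

How high is the barrier? Here the level is ωB97M-V/def2-TZVP//B3LYP-D3(BJ)/def2-SVP in the gas phase, energies are told in electronic energy and a barrier is measured from the reactant at its lowest located minimum, save where something else is named. The calculation gives a 7.8 kcal/mol barrier at ωB97M-V/def2-TZVP//B3LYP-D3(BJ)/def2-SVP in the gas phase, in electronic energy, above the reactant at its lowest located minimum. The blind forecast of 10.0 kcal/mol for the barrier in electronic energy above the reactant at its lowest located minimum at ωB97M-V/def2-TZVP//B3LYP-D3(BJ)/def2-SVP in the gas phase turned out 2.2 kcal/mol too high.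

Which kind of energy is meant? The first move away from the bare electronic energy is zero-point energy. With it comes a 7.0 kcal/mol barrier at ωB97M-V/def2-TZVP//B3LYP-D3(BJ)/def2-SVP in the gas phase, in electronic energy with zero-point energy, above the reactant at its lowest located minimum. The enthalpy of activation is the heat taken up at constant pressure in going from the reactant to the transition state. The saddle point then stands at a 6.8 kcal/mol barrier at ωB97M-V/def2-TZVP//B3LYP-D3(BJ)/def2-SVP in the gas phase, in enthalpy, above the reactant at its lowest located minimum. Next in the series is a 7.1 kcal/mol barrier at ωB97M-V/def2-TZVP//B3LYP-D3(BJ)/def2-SVP in the gas phase, in free energy (harmonic, 1 atm), above the reactant at its lowest located minimum. The treatment of low modes brings a 7.1 kcal/mol barrier at ωB97M-V/def2-TZVP//B3LYP-D3(BJ)/def2-SVP in the gas phase, in free energy (low modes after Grimme, 1 atm), above the reactant at its lowest located minimum. The standard state closes the series with a 7.1 kcal/mol barrier at ωB97M-V/def2-TZVP//B3LYP-D3(BJ)/def2-SVP in the gas phase, in free energy (low modes after Grimme, 1 M), above the reactant at its lowest located minimum.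

From where is the count made? All these values start from the reactant at its lowest located minimum. The minimum at the reactant end of the path is a starting point of its own. Counted from there, the step has a 6.6 kcal/mol barrier at ωB97M-V/def2-TZVP//B3LYP-D3(BJ)/def2-SVP in the gas phase, in electronic energy, above the minimum at the reactant end of the path.

Where does the step lead? The path ends with a -56.8 kcal/mol reaction energy at ωB97M-V/def2-TZVP//B3LYP-D3(BJ)/def2-SVP in the gas phase, in electronic energy, between the minima at the two ends of the path. Beside it stands a -59.9 kcal/mol reaction energy at B3LYP-D3(BJ)/def2-SVP in the gas phase, in electronic energy, between the minima at the two ends of the path. The step also has a -55.5 kcal/mol reaction energy at ωB97M-V/def2-TZVP//B3LYP-D3(BJ)/def2-SVP in the gas phase, in electronic energy, between the reactant and the product, each at its lowest located minimum. The blind forecast of -48.0 kcal/mol for the reaction energy in electronic energy between the reactant and the product, each at its lowest located minimum at ωB97M-V/def2-TZVP//B3LYP-D3(BJ)/def2-SVP in the gas phase turned out 7.5 kcal/mol too high.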